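`C/[CH:8]=[CH:2]\[O:5][B:4](C)C.C[CH:1]=[O:3]`

Bonds to make are C8-C1 and B4-O3, the bond to break is O5-B4, and the step as drawn is `C/[CH:8]=[CH:2]\[O:5][B:4](C)C.C[CH:1]=[O:3]>>C[C@@H:8]([CH:2]=[O:5])[C@@H:1](C)[O:3][B:4](C)C`. As drawn, from left to right, this step is an aldol addition of a boron enolate to an aldehyde over a ring of six in which boron passes from the enolate's oxygen to the aldehyde's. Left side, two molecules. In the enolate, C8 bears a methyl group and a hydrogen, and C2 bears a hydrogen and O5; the methyl group on C8 and O5 stand cis across the C8-C2 double bond. B4 has three neighbours here: O5 and two methyl groups. The aldehyde partner is acetaldehyde, with a methyl group and a hydrogen on C1 and a double bond from C1 to O3. Right side, one molecule: an open chain with an aldehyde group at one end and a dimethylboryl group on oxygen at the other. C8-C2 drops to a single bond and C2-O5 rises to a double bond, giving the aldehyde group of the product at C2. O3-C1 drops to a single bond. C8 now has four different neighbours: C2, C1, a methyl group and a hydrogen. C1 has four different neighbours too: C8, O3, a methyl group and a hydrogen. Both are stereocentres, each with its configuration drawn in the product, and the left side has none. O3 links C1 to B4. The geometries come from B3LYP-D3(BJ)/def2-SVP and stay the same at both levels; the comparison is of electronic energies in the gas phase; by reaction energy is meant the difference between the separate, relaxed molecules of the two sides. This step's reaction energy is -22.7 kcal/mol at M06-2X/def2-TZVP and -23.8 kcal/mol at ωB97M-V/def2-TZVP; the shift is -1.1 kcal/mol. Over 54 counted steps of this class, the shift has its median at -0.7 kcal/mol; -1.0 kcal/mol to -0.2 kcal/mol holds eight of ten; this step, one of those counted, lies under that span. With a further step of this class in hand, take 0.7 kcal/mol off the value at M06-2X/def2-TZVP, and the result estimates its reaction energy at ωB97M-V/def2-TZVP, with a margin of 0.5 kcal/mol (how far the span above reaches from its median); such a margin covers the move from one level to the other and says nothing of the error left at the second. On this step: -22.7 kcal/mol less 0.7 kcal/mol gives -23.4 kcal/mol; at ωB97M-V/def2-TZVP the calculation gives -23.8 kcal/mol; 0.4 kcal/mol apart, inside the margin; since the margin is the span's longer side, a step beyond the end nearer the median can still lie inside it.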